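Where between its two ends does the transition state of this step lie, and how high does it stand? The step as drawn is `CCC(=O)[C:1]#[N+:8][S-:5].c1coc([CH:3]=[O:6])n1>>CCC(=O)[C:1]1=[N:8][S:5][O:6][C@H:3]1c1ncco1`. The step drawn here, read from left to right, is a 1,3-dipolar cycloaddition of a nitrile sulfide to a carbonyl group. This way round is one of two ways in which these two partners could add; calculation alone does not settle which way such partners take in an experiment.

Begin with the structures. Partner A is `CCC(=O)[C:1]#[N+:8][S-:5]`, which bears C1, S5 and N8, and partner B is `[O:6]=[CH:3]c1ncco1`, which bears C3 and O6. In partner A, C1 is triply bonded to N8 and carries a propanoyl group, N8 bears a formal positive charge, and S5 at the end of the chain bears a formal negative charge. In partner B, C3 is the carbon of an aldehyde group, doubly bonded to O6, and it carries a ring. That ring has five atoms, among them one nitrogen and one oxygen. Two bonds form, C1-C3 and S5-O6, and the new ring of the product has five members. C3-O6 drops to a single bond, and C1-N8, drawn triple in partner A, stands as a double bond in the product.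

Three questions are open. In how many stages do these bonds change, how much of each change is complete at the saddle point, and which partner gives electrons? On the first, along the path the bonds change in one stage.

The optimised saddle point has 1.94 Å for C1-C3 and 2.44 Å for S5-O6 at the transition state. The path ends with C1-C3 measuring 1.53 Å at the product end of the path and S5-O6 measuring 1.72 Å. For the bonding at the saddle point, the charges are IAO charges and the bond orders are of Wiberg's kind, in the IAO basis, at B3LYP-D3(BJ)/def2-SVP. Here the bond order of C1-C3 at the transition state, 0.44, is larger than that of S5-O6, 0.29. C1-C3 has covered 46% of the way to its product bond order at the transition state, and S5-O6 has covered 34% of the way to its product bond order. The two bonds drawn as multiple bonds in the partners show a C1-N8 bond order of 1.97 and a C3-O6 bond order of 1.50. On average the two forming bonds stand at 40% of their change in bond order, and the transition state is early.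

Now the flow of electrons between the partners. In the calculation, partner A has given up 0.20 e of charge at the transition state, and partner B has taken up 0.20 e of charge at the transition state. The sulfur end of partner A shows a charge of 0.01 e on S5 at the reactant end of the path, then a charge of 0.30 e on S5 at the transition state. Among the frontier orbitals, the gap from the HOMO of partner B to the LUMO of partner A at B3LYP-D3(BJ)/def2-SVP, 4.8 eV, is larger than the gap from the HOMO of partner A to the LUMO of partner B at B3LYP-D3(BJ)/def2-SVP, 4.2 eV.

That leaves the energies. In what follows, here the level is PBE0-D3(BJ)/def2-SVP//B3LYP-D3(BJ)/def2-SVP in the gas phase, energies are told in electronic energy with zero-point energy and a barrier is measured from the complex of the two partners, save where something else is named. How high is the climb? The calculation gives a 14.9 kcal/mol barrier above the complex of the two partners, in electronic energy with zero-point energy at PBE0-D3(BJ)/def2-SVP//B3LYP-D3(BJ)/def2-SVP in the gas phase. And where does the step end? The ring product lies at the close of the path, with a reaction energy that comes to -19.5 kcal/mol between the minima at the two ends of the path, in electronic energy with zero-point energy at PBE0-D3(BJ)/def2-SVP//B3LYP-D3(BJ)/def2-SVP in the gas phase.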